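`CC(C)[C@]1(C)C[C@@H:5]2[CH:1]=[N:6][C@@:4]1(C)[N:7]=[N:3]2`

C4-N7 and N3-C5: do both have to break in `CC(C)[C@]1(C)C[C@@H:5]2[CH:1]=[N:6][C@@:4]1(C)[N:7]=[N:3]2>>CC(C)[C@]1(C)C[CH:5]=[CH:1][N:6]=[C:4]1C.[N:3]#[N:7]`, and what has to be made in their place?

As drawn, from left to right, this step is a retro-Diels-Alder loss of dinitrogen from the bridged adduct of an azine and an alkene or allene.

Both break, and no bond forms between atoms that are unbonded in the reactant.

What is the reactant? It is one uncharged, bridged bicycle of eight ring atoms. Its bridgeheads are C4 and C5. One bridge is N7 and N3, joined by a double bond. A second bridge is N6 and C1, also joined by a double bond. The third bridge is a methylene group and a quaternary carbon that carries a methyl group and an isopropyl group.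

What stands on the product side? There are two molecules. One is dinitrogen, made of N3 and N7, and N7-N3 rises to a triple bond. The other is a monocycle of six ring atoms, one of them nitrogen. Inside it, C4-N6 rises to a double bond, C1-N6 drops to a single bond, and C5-C1 rises to a double bond.

What sits at the reacting atoms? C4 carries a methyl group, and C5 and C1 each carry one hydrogen. C4 and C5 are stereocentres in the reactant, and neither is one in the product.

Throughout this class one molecule becomes two; a single level serves throughout, B3LYP-D3(BJ)/def2-SVP in the gas phase, for geometries and harmonic frequencies too; a reaction energy here is the product side's energy less the reactant side's, taken between the separate, relaxed molecules of the two sides; 298.15 K, every species an ideal gas at 1 atm. This step has an electronic reaction energy of -33.1 kcal/mol; in free energy it stands at -48.3 kcal/mol: a correction of -15.2 kcal/mol. -12.9 kcal/mol is the entropy term by itself: splitting one molecule into two trades vibration for translation and rotation; the rest of the correction, -2.3 kcal/mol, is zero-point energy and thermal enthalpy. Taking every class together, over 8,144 computed steps in which one molecule becomes two, none larger than 24 non-hydrogen atoms, -15.1 kcal/mol is the median correction, and from -17.1 kcal/mol to -13.3 kcal/mol lie four in five; where no class is known, take 15.1 kcal/mol off the electronic reaction energy and keep a margin of 2.0 kcal/mol. The margin is too narrow for some kinds of splitting, though, which take off about 18 kcal/mol. -15.3 kcal/mol is the median correction of 538 counted steps of this one class; four in five of them lie from -15.8 kcal/mol to -14.9 kcal/mol; this step's own correction lies inside that range. The class's rule gives a further step's reaction energy in free energy as its electronic reaction energy less 15.3 kcal/mol, give or take 0.5 kcal/mol (how far that range reaches from its median); it is the correction's spread that the margin measures: how accurate the reaction energy is at this level is another matter. Worked on this step, the rule by the count of molecules gives -48.2 kcal/mol; computed: -48.3 kcal/mol; 0.1 kcal/mol apart, inside the count's margin of 2.0 kcal/mol. The class's rule yields -33.1 kcal/mol less 15.3 kcal/mol, that is -48.4 kcal/mol, and leaves 0.1 kcal/mol to the computed -48.3 kcal/mol: inside the class's margin of 0.5 kcal/mol; the two estimates are equally close.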